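On seeing `C[C:8](C)=[N:6]C[CH2:1][CH:7]=O` beside `C[C:8](C)([CH:7]=O)[N:6]1C[CH2:1]1`, the forecaster thought of a formyl carbon handed from one carbon to another while a three-membered ring closes at nitrogen. The drawn structures say what has to change. In the reactant C7, the formyl carbon, is bonded to the methylene carbon C1, and C8 carries two methyl groups and a double bond to N6. In the product C7 sits on C8, and N6 and C1 belong to a ring of three atoms. Between the two pictures C1-C7 breaks, C8-C7 forms and C1-N6 forms, and the four reacting atoms make up a ring of four at the saddle point.

The forecaster reasoned that nothing in the molecule would help this exchange. It thought the two methyl groups on C8 would hinder the approach of the formyl carbon. The formyl group might take up some negative charge during the migration, but the forecaster judged that this help would be slight. A carbon moving between two carbons while a small ring closes was expected to be costly, because several bonds would have to be partly broken at once in a tight arrangement. The forecaster concluded that the barrier should lie above that of a simple pericyclic reaction or a proton shift. It expected C1-C7 to be stretched at the saddle point, and it expected the new C8-C7 contact to be the longer of the two. The product was expected to lie above the reactant, and the forecaster committed to a central transition state.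

The geometry of the saddle point comes next. The calculation gives C8-C7 at 1.75 Å and C1-N6 at 2.09 Å and C1-C7 at 2.11 Å at the transition state. For what these distances amount to in bonding, by bond order is meant the Wiberg bond order in the IAO basis, by charge the IAO charge, at B3LYP-D3(BJ)/def2-SVP on the data set's geometries. The calculation gives a C8-C7 bond order of 0.58 at the transition state and a C1-C7 bond order of 0.44, beside a C1-N6 bond order of 0.26. The former double bond shows a C8-N6 bond order of 1.22. On the ring-closing bond and the migrating carbon's new bond: C8-C7 is further along than C1-N6 at the transition state. On how far each of these has changed: C8-C7 has made 62% of its change in bond order at the transition state, and C1-N6 has made 26% of its change in bond order. For the bond that breaks, C1-C7 has made 56% of its change in bond order. Over the whole set, on average the three forming and breaking bonds stand at 48% of their change in bond order. The charges at the migrating carbon and the carbon it leaves come out as C7 with a charge of 0.22 e and C1 with a charge of -0.32 e.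

The question of height remains. On the convention of the energies: what follows is electronic energy at B3LYP-D3/TZVP in the gas phase wherever nothing else is named, with each barrier counted from the reactant as the data set optimised it on its own. The RGD1 data set gives the energies, at B3LYP-D3/TZVP; ours, on the set's geometries, are the bond orders and charges, at B3LYP-D3(BJ)/def2-SVP; the set assigned the saddle point to this reaction with a trained classifier, and it reports no path followed from it at a DFT level. For the forward direction the calculation gives a barrier in electronic energy at B3LYP-D3/TZVP in the gas phase (above the reactant as the data set optimised it on its own) that comes to 91.4 kcal/mol. The two sides differ by a reaction energy of 25.2 kcal/mol in electronic energy at B3LYP-D3/TZVP in the gas phase (between the molecules of the two sides, each as the data set optimised it on its own). For the way back the calculation gives a reverse barrier in electronic energy at B3LYP-D3/TZVP in the gas phase (above the product as the data set optimised it on its own) that comes to 66.2 kcal/mol.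

The verdicts can now be set out item by item. On the barrier: the blind forecast of 62.0 kcal/mol for the barrier in electronic energy at B3LYP-D3/TZVP in the gas phase (above the reactant as the data set optimised it on its own) lies 29.4 kcal/mol under the calculated value. On the position of the transition state: the blind forecast that the transition state would be central holds: the transition state is central. On the forming carbon-carbon bond: the blind forecast of 2.25 Å for C8-C7 at the transition state is 0.50 Å longer than the calculated value. On the breaking carbon-carbon bond: the forecast of 2.15 Å for C1-C7 is 0.04 Å longer than the calculated value and counts as a hit.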